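Which groups sit on the reacting atoms of `C[C@:7]1(C(F)F)[CH2:5][O:9][C:3]1=O>>C[C:7](C(F)F)=[CH2:5].O=[C:3]=[O:9]`? C7 carries a methyl group and a difluoromethyl group, and it is drawn with a defined configuration. C5 is a methylene carbon, C3 a carbonyl carbon, and O9 links the two.

As drawn, from left to right, this step is a loss of carbon dioxide from a beta-lactone ([2+2] cycloreversion to an alkene).

What ring does the reactant hold? The lactone `C[C@]1(C(F)F)COC1=O` has a four-membered ring of three carbons and one oxygen.

Which bonds break? C7-C3 breaks, and C5-O9 breaks.

Which bonds gain double-bond character? C7-C5 rises to a double bond, and O9-C3 rises to a double bond.

Which molecule holds which atoms? C7 and C5 belong to the alkene `C=C(C)C(F)F`, C3 and O9 to carbon dioxide, `O=C=O`.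

The structures are the gas-phase ones throughout, and a solvent model is laid on them in single-point calculations; each barrier stands above the reactant at its lowest located minimum; all barriers rest on electronic energies from B3LYP-D3(BJ)/def2-SVP.

In the gas phase this step's barrier is 39.8 kcal/mol; in a conductor-like polarizable continuum model of acetonitrile it is 39.2 kcal/mol, and the shift is -0.6 kcal/mol.

In the class as counted, 172 steps, eight of ten shifts lie from -6.8 kcal/mol to -0.6 kcal/mol, around a median of -4.1 kcal/mol; this step is one of the counted; it lies at the upper edge of that span.

Should a further step of the class come up, take 4.1 kcal/mol off its barrier in the gas phase to estimate the one in the conductor-like model of acetonitrile, in most cases within 3.5 kcal/mol, the farthest that the span runs from its median; no error of a continuum model is in that margin, only the spread of the shift; at 3.5 kcal/mol the margin is over half of the median's 4.1 kcal/mol: the rule says which way the barrier shifts rather than how far.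

On the present step 39.8 kcal/mol less 4.1 kcal/mol comes out at 35.7 kcal/mol; the barrier computed in the conductor-like model of acetonitrile is 39.2 kcal/mol; the gap, 3.5 kcal/mol, lies inside the margin; had nothing been taken off, only 0.6 kcal/mol would lie between the two: this step is served better without the rule.

How often such an estimate holds was counted on some computed cases of the class; for further cases it may hold less often.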